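In the reaction `C/[N:6]=[NH+:4]\[CH-:2]C.C[CH3:5]>>C[NH:6][NH:4][CH:2](C)[CH2:5]C`, a methyl group sits on N6, a second on C2, and a third on C5 in the ethane molecule. The bonds that change in this step: a carbon-carbon bond forms, a hydrogen-nitrogen bond forms, a carbon-hydrogen bond breaks and a nitrogen-nitrogen double bond becomes a single bond; the members of its class, steps that start from two molecules, drawn from a public data set and recomputed here, share this pattern. Of a structure only the changing bonds, and which of them have an atom in common, decide on membership; 9 non-hydrogen atoms is the largest member's size. In the nitrogen-containing reactant, N6 and N4 are joined by a double bond, and N4 carries one hydrogen and the formal positive charge. C2, bonded to N4, carries one hydrogen and the formal negative charge, which places the two opposite charges on neighbouring atoms of a neutral molecule. The other reactant is ethane, and H5 is one of the three hydrogens on C5. The C5-H5 bond breaks, H5 forms the new N6-H5 bond, and C5 forms the new C2-C5 bond to the carbon that held the negative charge. N4-N6 drops to a single bond. New in the product are an ethyl group on C2 and a hydrogen on N6, and N4 and C2 carry no formal charge in it. At the saddle point the reacting atoms C2, N4, N6, H5 and C5 form a ring of five atoms. Counted from the separated molecules: electronic energies, gas phase, geometries from B3LYP-D3(BJ)/def2-SVP throughout. The barrier of this step: 43.3 kcal/mol at M06-2X/def2-TZVP; 42.4 kcal/mol at ωB97M-V/def2-TZVP; the move, -0.9 kcal/mol. For that change the class's median is -0.9 kcal/mol over 44 steps computed alike; eight of ten lie between -1.4 kcal/mol and -0.1 kcal/mol; this step lies inside that span. The barrier at ωB97M-V/def2-TZVP of a next step computed alike is estimated by its barrier at M06-2X/def2-TZVP with the class's median added, give or take 0.8 kcal/mol: it held in eight of ten or more of these steps. Left as it stands, this step's 43.3 kcal/mol at M06-2X/def2-TZVP lies 0.9 kcal/mol from its barrier at ωB97M-V/def2-TZVP; once the median is added the distance is 0.0 kcal/mol (the sum: 42.4 kcal/mol): within the allowance. This step is itself among the 44 steps counted.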